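Question: what barrier and what transition state belong to the step `C[C:9](=[C:3]=O)[CH2:8][CH2:2]C>>C[C:9]([C:3](=O)[CH2:2]C)=[CH2:8]`?

The forecaster thought of a thermal shift of an alkyl group across the cumulated pi system of a ketene. The drawing supports that reading of the atoms. In `C[CH2:2][CH2:8][C:9](C)=[C:3]=O`, C9 carries a methyl group, the ketene carbon C3 and the methylene C8, and C8 is bonded to C2, which bears the terminal methyl group. In `[CH2:8]=[C:9](C)[C:3](=O)[CH2:2]C`, C2 sits on the carbonyl carbon C3, and C8 is a methylene end on C9. C2-C3 forms and C8-C2 breaks. C8-C9 rises to a double bond, and C9-C3 drops to a single bond.

The forecaster judged that this shift would be awkward, with C2 having to interact with C8 and C3 at once in a four-center arrangement. The forecaster reasoned that alkyl groups are poor migrators compared with hydrogen or aryl groups, since the migrating carbon cannot use a pi orbital to bridge. The ketene should help a little, with the electrophilic C3 accepting the incoming bond and the oxygen taking up negative charge. The forecaster concluded that this help would leave the inherent cost of the four-center arrangement in place, and that this cost would set the barrier. Both partial bonds should be long at the saddle point, and the forecaster expected C8-C2 to be the shorter of the two. The forecaster reasoned that the new bond to C3 would be completed only once the bridging geometry collapsed. The large reorganization of the pi system was expected to keep the saddle point near the middle of the path.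

Now the answer from the calculation. At the saddle point the reacting atoms C2, C3, C9 and C8 form a ring of four atoms. In the calculation, the path runs in one stage, and the saddle point has a single imaginary frequency of 937i cm-1.

For the energetics, energies are given in electronic energy at M06-2X/def2-TZVP//B3LYP-D3(BJ)/def2-SVP in the gas phase, unless something else is named, and a barrier is counted from the minimum at the reactant end of the path. Over the step as a whole the calculation arrives at a reaction energy in electronic energy between the minima at the two ends of the path at M06-2X/def2-TZVP//B3LYP-D3(BJ)/def2-SVP in the gas phase that comes to -6.4 kcal/mol. To get from the reactant to the saddle point, the molecule has to pass a barrier in electronic energy above the minimum at the reactant end of the path at M06-2X/def2-TZVP//B3LYP-D3(BJ)/def2-SVP in the gas phase that comes to 86.8 kcal/mol. The blind forecast of 47.0 kcal/mol for the barrier in electronic energy above the minimum at the reactant end of the path at M06-2X/def2-TZVP//B3LYP-D3(BJ)/def2-SVP in the gas phase was 39.8 kcal/mol too low.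

Next comes the geometry of the two bonds that carry the migration. The path takes the breaking bond from C8-C2 at 1.53 Å at the reactant end of the path to C8-C2 at 2.26 Å at the transition state. The forecast of 2.08 Å for C8-C2 was 0.18 Å too short.

The optimised saddle point has the forming bond with C2-C3 at 2.15 Å. The forecast of 2.15 Å for C2-C3 was exactly right, which counts as a hit. The step ends with C2-C3 at 1.52 Å at the product end of the path.

How far have the bonds come at the saddle point? Here the charges are IAO charges and the bond orders are of Wiberg's kind, in the IAO basis, at B3LYP-D3(BJ)/def2-SVP. The two bonds to the migrating carbon show a bond order of 0.41 for C2-C3 at the transition state and a bond order of 0.41 for C8-C2. The carbon framework that stays in place shows a bond order of 1.34 for C8-C9 and a bond order of 1.40 for C9-C3. Expressed as progress, C2-C3 stands at 41% of its change in bond order, and C8-C2 stands at 60% of its change in bond order. On average the two forming and breaking bonds stand at 51% of their change in bond order, with a synchronicity of 0.82 at the transition state. The motion across the saddle point divides in its own way: C2-C3 makes up 57% of the stretching of the two forming and breaking bonds in the imaginary mode, and C8-C2 makes up 43% of the stretching of the two forming and breaking bonds in the imaginary mode.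

On the position of the saddle point along the path, the blind forecast that the transition state would be central holds: this is a central transition state.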